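`CC(=O)OC[C@:7]1(C(F)(F)F)[CH2:9][C:8](=O)[O:2]1>>CC(=O)OC[C:7](C(F)(F)F)=[O:2].O=[C:8]=[CH2:9]`

`O=[N+]([O-])c1cccc([C@:7]2(C(F)(F)F)[CH2:9][C:8](=O)[O:2]2)c1>>O=[C:8]=[CH2:9].O=[N+]([O-])c1cccc([C:7](C(F)(F)F)=[O:2])c1`

The two reactions shown share their class: either one, taken from left to right as drawn, is a [2+2] cycloreversion of a beta-lactone to a ketene and a carbonyl compound.

The acetoxymethyl member and the 3-nitrophenyl member share the same working end: one molecule on the left-hand side, built on a four-membered ring of three carbons and one oxygen, with a trifluoromethyl group on one ring carbon. In that ring, C7 is bonded to C9 and O2, and the carbonyl carbon C8 is bonded to C9 and O2 as well. The right-hand side of each reaction holds two separate molecules: ketene, made up of C8, C9 and the carbonyl oxygen on C8, and a trifluoromethyl ketone with its carbonyl between C7 and O2. The bonds C9-C7 and O2-C8 break, and the ring is gone. C9-C8 and C7-O2 are single bonds on the left-hand side and double bonds on the right-hand side.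

The one group that is changed stands on C7, an atom whose bonds change. On the left-hand side C7 is a ring carbon; on the right-hand side it is the ketone's carbonyl carbon, and the group is part of the ketone on that side. The ketene is the same molecule in both reactions. In the acetoxymethyl member, a methylene carbon is bonded to C7, and that methylene carries the oxygen of an acetate ester. In the 3-nitrophenyl member, an aromatic ring is bonded to C7 through one ring carbon. Its nitro group stands meta to that carbon, further off from the atoms whose bonds change.

Neither the kind of energy nor the medium changes: each number is an electronic reaction energy in the gas phase; both reaction energies are defined alike: the difference between the separate, relaxed molecules of the two sides, with the left-hand side subtracted; two reaction energies within 1.0 kcal/mol of each other are too close to call; otherwise the more negative one is named as the lower; the same structures, those optimised at B3LYP-D3(BJ)/def2-SVP, are used at both levels.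

The reaction energies at B3LYP/def2-SVP are 31.4 kcal/mol (the acetoxymethyl member) and 26.0 kcal/mol (the 3-nitrophenyl member); the two differ by 5.4 kcal/mol, with the 3-nitrophenyl member the lower.

For the reaction energy at B3LYP-D3(BJ)/def2-SVP the calculation returns 36.4 kcal/mol for the acetoxymethyl member and 31.5 kcal/mol for the 3-nitrophenyl member; the difference comes to 4.9 kcal/mol, and the lower value belongs to the 3-nitrophenyl member.

Run the 3-nitrophenyl member's reaction forwards and the acetoxymethyl member's backwards, on paper: the energy of that exchange is the 3-nitrophenyl member's reaction energy less the acetoxymethyl member's.

From B3LYP/def2-SVP to B3LYP-D3(BJ)/def2-SVP, +5.0 kcal/mol is the shift of the acetoxymethyl member's reaction energy and +5.5 kcal/mol that of the 3-nitrophenyl member's; that takes the difference from -5.4 kcal/mol to -4.9 kcal/mol: a change of 0.5 kcal/mol.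

Within the class (170 counted pairs from 138 reactions), this change of level shifts a reaction energy by 5.2 kcal/mol and the difference within a pair by 0.4 kcal/mol, median sizes; in eight pairs out of ten the difference changes by at most 0.7 kcal/mol; for the 134 pairs that can be ranked at B3LYP/def2-SVP, the ranking at B3LYP-D3(BJ)/def2-SVP is the same in 130, reversed in none and too close to call in 4; this pair is one of the pairs counted for the class.

If a further pair from the class is to be judged, no correction is applied: the difference at B3LYP/def2-SVP is taken over at B3LYP-D3(BJ)/def2-SVP, and eight times out of ten that misses by 0.7 kcal/mol or less; of the 134 ranked pairs the ranking survives in 130; one reaction energy alone shifts by 5.2 kcal/mol in the median, at least double the 0.4 kcal/mol of a difference; the counts compare one setting with the other and give no verdict on either level.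

The rule, applied to this pair, misses by 0.5 kcal/mol, within the 0.7 kcal/mol allowed; the ranking is the same both times: the 3-nitrophenyl member lies lower at B3LYP/def2-SVP and at B3LYP-D3(BJ)/def2-SVP.

How often such an estimate holds was counted on some computed cases of the class; for further cases it may hold less often.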